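What changes in the step `C/[N+:5]([CH2-:3])=[CH:6]\C#N.CS[C:7]#[CH:9]>>CS[C:7]1=[CH:9][C@H:6](C#N)[N:5](C)[CH2:3]1`, and what barrier does the calculation give for it? As drawn, a cyano group sits on C6 of the ylide `C/[N+:5]([CH2-:3])=[CH:6]\C#N`, and C6 is joined to N5, which carries a methyl group and the formal positive charge. C3, the other reacting carbon on N5, is a methylene end that carries the formal negative charge. In the alkyne `CS[C:7]#[CH:9]`, C7 carries a methylthio group through its sulfur atom, and C9 carries one hydrogen. The step drawn here, read from left to right, is a 1,3-dipolar cycloaddition of an azomethine ylide to an alkyne.

The reacting atoms of the ylide are C3 and C6, and those of the alkyne are C7 and C9. Two bonds form. C6-C9 joins the carbon with the cyano group to the alkyne carbon with the hydrogen, and C3-C7 joins the methylene end to the alkyne carbon with the methylthio group. C9-C7 drops from a triple to a double bond. The double bond drawn at N5 in the ylide is a single bond in the product, and the formal charges drawn on N5 and C3 are gone. New in `CS[C:7]1=[CH:9][C@H:6](C#N)[N:5](C)[CH2:3]1` is a five-membered ring of C3, N5, C6, C9 and C7, neutral as drawn. In it C6 bears a hydrogen and the cyano group and is a stereocentre as drawn, C9 bears its hydrogen, C7 bears the methylthio group, C3 bears two hydrogens, and N5 bears its methyl group.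

Both barriers are electronic energies in the gas phase, counted from the complex of the two partners, on geometries from B3LYP-D3(BJ)/def2-SVP. The two molecules first bind to a complex that lies 7.3 kcal/mol below them at B3LYP-D3(BJ)/def2-SVP; the saddle point lies above that complex and 3.2 kcal/mol below the separated molecules: hence the barriers here count from the complex. The depth of the complex is no sharp number here: in a double-zeta basis close partners borrow each other's basis functions, and that lowers both the complex and the transition state by a few kcal/mol against the separated molecules. +0.9 kcal/mol: by so much this step's barrier moves from B3LYP-D3(BJ)/def2-SVP, 4.1 kcal/mol, to ωB97M-V/def2-TZVP, 5.0 kcal/mol. Among the 137 steps of its class computed alike the median move is +1.1 kcal/mol; between 0.0 kcal/mol and +1.7 kcal/mol lie eight of ten: this step lies inside that span. In eight of ten or more of these steps the class's median, added to the barrier at B3LYP-D3(BJ)/def2-SVP, gave the barrier at ωB97M-V/def2-TZVP to within 1.1 kcal/mol: on a next step of the class computed alike allow for that much. On this step itself 4.1 kcal/mol with the median added gives 5.2 kcal/mol, 0.2 kcal/mol from the 5.0 kcal/mol at ωB97M-V/def2-TZVP: within that allowance; with nothing added the two barriers lie 0.9 kcal/mol apart; this step is itself among the 137 steps counted.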